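The bonds to make in `CC/[CH:9]=[N+:2](/C)[CH2-:7].C[CH:4]=[CH2:3]>>CC[C@H:9]1[N:2](C)[CH2:7][CH2:3][C@H:4]1C` are C9-C4 and C7-C3. Of the bonds drawn double on the left, C9-N2 drops to a single bond and C4-C3 drops to a single bond. The step drawn here, read from left to right, is a 1,3-dipolar cycloaddition of an azomethine ylide to an alkene. Let us read the drawing on the board: N2 carries a formal positive charge, C7 a formal negative one, and the product has neither. C9 bears the ethyl group, C4 bears the methyl group, and the new ring holds N2, C7, C3, C4 and C9. The saddle point we talk about today is the exo one. Now, when we say the barrier of this saddle point, which number do we mean? Which kind of energy do we take, and from which zero do we count?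

We settle the convention now: unless the sentence names something else, read every energy as electronic energy at ωB97M-V/def2-TZVP on geometries from B3LYP-D3(BJ)/def2-SVP in the gas phase and every barrier as measured from the separated molecules. Our starting number is a barrier of 3.2 kcal/mol in electronic energy above the separated molecules at ωB97M-V/def2-TZVP//B3LYP-D3(BJ)/def2-SVP in the gas phase. Zero-point energy is the vibrational energy that a molecule keeps even in its lowest vibrational state. With that term in the count, we have a barrier of 5.8 kcal/mol in electronic energy with zero-point energy above the separated molecules at ωB97M-V/def2-TZVP//B3LYP-D3(BJ)/def2-SVP in the gas phase. Enthalpy brings us to a barrier of 4.7 kcal/mol in enthalpy above the separated molecules at ωB97M-V/def2-TZVP//B3LYP-D3(BJ)/def2-SVP in the gas phase. Free energy is the next stop on the board, with a barrier of 19.0 kcal/mol in free energy (harmonic, 1 atm) above the separated molecules at ωB97M-V/def2-TZVP//B3LYP-D3(BJ)/def2-SVP in the gas phase. Treating the low modes after Grimme leaves us with a barrier of 19.0 kcal/mol in free energy (low modes after Grimme, 1 atm) above the separated molecules at ωB97M-V/def2-TZVP//B3LYP-D3(BJ)/def2-SVP in the gas phase. Back with the harmonic treatment, the other standard state gives a barrier of 17.1 kcal/mol in free energy (harmonic, 1 M) above the separated molecules at ωB97M-V/def2-TZVP//B3LYP-D3(BJ)/def2-SVP in the gas phase.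

Now the starting point. Every count up to here begins at the separated molecules. What changes when we begin at the complex of the two partners? That zero gives a barrier of 6.0 kcal/mol in electronic energy above the complex of the two partners at ωB97M-V/def2-TZVP//B3LYP-D3(BJ)/def2-SVP in the gas phase. In free energy, the same zero brings a barrier of 9.6 kcal/mol in free energy (harmonic, 1 M) above the complex of the two partners at ωB97M-V/def2-TZVP//B3LYP-D3(BJ)/def2-SVP in the gas phase. How far apart do the two zeros lie? Counted from the complex of the two partners the barrier in electronic energy at B3LYP-D3(BJ)/def2-SVP in the gas phase is 4.4 kcal/mol higher than counted from the separated molecules. One caution: in a basis of this size each partner borrows the other's basis functions once the two are close, which lowers the complex and the transition state by a few kcal/mol against the separated molecules (basis-set superposition).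

Where does the step lead? The path ends with a reaction energy of -66.7 kcal/mol in electronic energy between the minima at the two ends of the path at ωB97M-V/def2-TZVP//B3LYP-D3(BJ)/def2-SVP in the gas phase. We also have a reaction energy of -61.3 kcal/mol in electronic energy between the minima at the two ends of the path at B3LYP-D3(BJ)/def2-SVP in the gas phase.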